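`C[N+:1]([CH-:8][C:9](C1CC1)=[CH2:2])=[CH2:6]`

Here are the bonds to keep your eye on today, C6-C2, C8-C9, N1-C6 and C9-C2, and here is the reaction that holds them: `C[N+:1]([CH-:8][C:9](C1CC1)=[CH2:2])=[CH2:6]>>C[N:1]1[CH:8]=[C:9](C2CC2)[CH2:2][CH2:6]1`. As drawn, from left to right, this step is a 1,5-electrocyclisation of a C-vinyl azomethine ylide. What has to be made? One bond, C6-C2, which joins two carbons that share no bond in the reactant. What has to be broken? Nothing outright: every atom stays attached to the neighbours it has in the reactant. N1-C6 drops to a single bond, C9-C2 drops to a single bond, and C8-C9 rises to a double bond. What, then, is the reactant, `[CH2:2]=[C:9]([CH-:8][N+:1](=[CH2:6])C)C1CC1`? Read it as an open chain of five atoms: C6, N1, C8, C9, C2. Both ends of that chain are methylene carbons; C6 is double-bonded to N1, and C2 is double-bonded to C9. Where are the charges? N1 carries the formal positive charge, and C8, with its one hydrogen, carries the formal negative charge. What else stands on the chain? N1 bears a methyl group, and C9 bears a cyclopropyl group, drawn intact on both sides of the reaction. Now the product, `C[N:1]1[CH:8]=[C:9](C2CC2)[CH2:2][CH2:6]1`. It holds a new five-membered ring with one nitrogen in it. C6-C2 closes that ring. C8 and C9 now share the ring's one double bond, with the hydrogen on C8 and the cyclopropyl group on C9, while N1 is a neutral nitrogen with three single bonds. Counted from the reactant at its lowest located minimum: electronic energies, gas phase, geometries from B3LYP-D3(BJ)/def2-SVP throughout. The barrier of this step: 9.7 kcal/mol at B3LYP-D3(BJ)/def2-SVP; 9.3 kcal/mol at ωB97M-V/def2-TZVP; the move, -0.4 kcal/mol. For that change the class's median is -1.6 kcal/mol over 93 steps computed alike; eight of ten lie between -1.9 kcal/mol and -0.6 kcal/mol; this step lies over the upper end of that span. Add the class's median to a barrier at B3LYP-D3(BJ)/def2-SVP: in eight of ten or more of these steps the sum lay within 1.0 kcal/mol of the barrier at ωB97M-V/def2-TZVP; on a next step of the class allow for as much. For this step the sum is 8.1 kcal/mol and the barrier at ωB97M-V/def2-TZVP 9.3 kcal/mol: 1.2 kcal/mol apart, outside the allowance; without the median added the miss is 0.4 kcal/mol; this step is one of the 93 steps counted.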